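Notes to self on this step: `F/[CH:6]=[CH:7]/[CH:3]=[CH2:2].CC(C)[CH:1]=[O:5]>>CC(C)[C@@H:1]1[CH2:2][CH:3]=[CH:7][C@H:6](F)[O:5]1`. Fluorine sits on C6, one end of the diene `[CH2:2]=[CH:3]/[CH:7]=[CH:6]/F`, and C2 at the other end is a bare methylene. In the aldehyde `CC(C)[CH:1]=[O:5]`, an isopropyl group and a hydrogen sit on the carbonyl carbon C1, and O5 is the carbonyl oxygen. As drawn, from left to right, this step is a hetero-Diels-Alder reaction of a diene with a heterodienophile.

The product `CC(C)[C@@H:1]1[CH2:2][CH:3]=[CH:7][C@H:6](F)[O:5]1` is a single molecule, a six-membered ring of C1, C2, C3, C7, C6 and O5, with O5 as its one heteroatom. Two bonds are new: C2-C1 joins the methylene end of the diene to the carbonyl carbon, and C6-O5 joins the fluorine-bearing end to the carbonyl oxygen. Gone are three double bonds, each leaving a single bond: C2-C3 drops to a single bond, C7-C6 drops to a single bond, and C1-O5 drops to a single bond. C3-C7 rises to a double bond, the one double bond in the ring. In the product, C6 carries fluorine, hydrogen, O5 and C7, and C1 carries the isopropyl group, hydrogen, O5 and C2. Both C1 and C6 are drawn as stereocentres.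

By reaction energy is meant the difference between the separate, relaxed molecules of the two sides; one set of geometries, optimised at B3LYP-D3(BJ)/def2-SVP, serves both levels; the energies are electronic, in the gas phase. This step's reaction energy reads -25.3 kcal/mol at B3LYP/def2-SVP and -32.9 kcal/mol at B3LYP-D3(BJ)/def2-SVP: a shift of -7.6 kcal/mol. For this class (648 counted steps), the median shift is -6.7 kcal/mol, with eight of ten between -8.3 kcal/mol and -5.1 kcal/mol; among those counted, this step lies inside that span. For a further step of this class, take 6.7 kcal/mol off its reaction energy at B3LYP/def2-SVP to estimate the one at B3LYP-D3(BJ)/def2-SVP, give or take 1.6 kcal/mol (how far that span reaches from its median); the margin is on the shift between the two levels alone, not on how accurate either level is. On this step: -25.3 kcal/mol less 6.7 kcal/mol gives -32.0 kcal/mol; the calculation at B3LYP-D3(BJ)/def2-SVP has -32.9 kcal/mol, 0.9 kcal/mol away, inside the margin.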